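The question is how high the barrier of the step `CN(C)C(=O)[C:1]1=[CH:8][CH2:3][C:6]1=O>>CN(C)C(=O)[C:1]([CH:8]=[CH2:3])=[C:6]=O` lies and what its transition state looks like.

The forecaster could see the two structures, the bond that breaks, the level and the medium; it could see no number of the calculation. The structures say this much. The reactant holds a four-membered ring of the carbons C1, C8, C3 and C6. C6 carries the carbonyl oxygen, C3 is a methylene end, and C8 bears one hydrogen. C1 carries the dimethylamide group and is drawn double to C8. In the product C6-C3 is lost and the ring is open. C1-C8 drops to a single bond. C8-C3 rises to a double bond, and C6-C1 rises to a double bond, which leaves C6 between C1 and the oxygen.

The step drawn here, read from left to right, is an electrocyclic ring opening of a cyclobutenone to a vinylketene.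

The forecaster reasoned that a bond between a carbonyl carbon and a saturated carbon should be weak. The forecaster concluded that the scission of C6-C3 should be relatively accessible. The forecaster thought that the dimethylamide group would conjugate with the ketene unit in the product. It argued that this conjugation should lower the transition state relative to the unsubstituted ring. The barrier in free energy was thought to lie somewhat below that of the parent ring because of the conjugating amide. The forecaster expected C6-C3 to be well stretched at the transition state. The forecaster argued that the carbonyl should not yet be a linear ketene at that point. The forecaster judged from these two points that the transition state would be central.

The first thing to settle is the geometry of the saddle point. The calculation locates it with a single imaginary frequency of 686i cm-1. Along the path the bonds change in one stage. The optimised structures have C6-C3 measuring 1.56 Å at the reactant end of the path and C6-C3 measuring 2.06 Å at the transition state. The forecast of 2.10 Å for C6-C3 was 0.04 Å too long, which counts as a hit.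

How far has each bond come at the saddle point? The bond orders are of Wiberg's kind, in the IAO basis and the charges are IAO charges, at B3LYP-D3(BJ)/def2-SVP. The breaking bond carries a C6-C3 bond order of 0.47 at the transition state, and C6-C3 has made 53% of its change in bond order. Around it the ring carries a C6-C1 bond order of 1.28, a C8-C3 bond order of 1.36 and a C1-C8 bond order of 1.38. The blind forecast that the transition state would be central holds: the transition state is central.

The next question is how the charges on the two atoms of the breaking bond compare between the two points. The carbonyl carbon appears as C6 with a charge of 0.37 e at the reactant end of the path and C6 with a charge of 0.39 e at the transition state. The methylene carbon appears as C3 with a charge of -0.30 e at the reactant end of the path and C3 with a charge of -0.36 e at the transition state.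

Last comes the energy of the step. The level is ωB97M-V/def2-TZVP//B3LYP-D3(BJ)/def2-SVP in the gas phase and the energies are given in free energy (low modes after Grimme, 1 M), unless something else is named; a barrier is counted from the minimum at the reactant end of the path. Between reactant and product the calculation has a -3.0 kcal/mol reaction energy in free energy (low modes after Grimme, 1 M) between the minima at the two ends of the path at ωB97M-V/def2-TZVP//B3LYP-D3(BJ)/def2-SVP in the gas phase. The climb to the saddle point comes out as a 25.5 kcal/mol barrier in free energy (low modes after Grimme, 1 M) above the minimum at the reactant end of the path at ωB97M-V/def2-TZVP//B3LYP-D3(BJ)/def2-SVP in the gas phase. The blind forecast of 27.0 kcal/mol for the barrier in free energy (low modes after Grimme, 1 M) above the minimum at the reactant end of the path at ωB97M-V/def2-TZVP//B3LYP-D3(BJ)/def2-SVP in the gas phase was 1.5 kcal/mol too high, which counts as a hit.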